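What does the barrier of this cycloaddition do when the ethyl group on the furan is swapped for a methylthio group?

Start with what the drawings show. The ethyl furan is `CC[c:9]1[cH:2][cH:4][cH:6]o1`, the methylthio furan is `CS[c:9]1[cH:2][cH:4][cH:6]o1`, and both meet the same enal, `[CH2:5]=[CH:1]C=O`. The ring carbon C9 carries the varied group and sits beside the ring oxygen. C6 stands on the other side of that oxygen and carries a hydrogen. In the enal, C5 is the methylene end, and C1 is the carbon that bears the aldehyde. Two bonds form, C9-C5 and C6-C1. C2-C4 rises to a double bond, while C9-C2, C4-C6 and C5-C1 each drop to a single bond. So the change sits directly on an atom that gains a bond, and everything else about the two reactions is identical.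

Now, what would one expect from these structures alone? The forecaster reasoned that an ethyl group would donate only weakly into the ring. It reasoned that the sulfur lone pairs would conjugate with the ring and raise the furan's occupied frontier orbital further, and that this should narrow the gap to the acceptor orbital of the enal. The forecaster thought that part of the extra donation would be wasted, because the enriched C6 would prefer C5 as its partner over C1. In return the forecaster argued that a sulfur on C9 would gain stabilisation as that carbon becomes tetrahedral beside the ring oxygen. The forecaster concluded that the methylthio member should have the lower barrier by a margin that it estimated.

What follows is electronic energy at ωB97M-V/def2-TZVP on geometries from B3LYP-D3(BJ)/def2-SVP in the gas phase wherever nothing else is named, with each barrier counted from the separated molecules. The blind forecast that the methylthio member would have the lower barrier does not hold: the barrier in electronic energy above the separated molecules at ωB97M-V/def2-TZVP//B3LYP-D3(BJ)/def2-SVP in the gas phase for the methylthio member, 18.8 kcal/mol, is higher than that for the ethyl member, 17.1 kcal/mol. On the margin, the blind forecast of 1.5 kcal/mol for the gap by which the methylthio member would lie below the other, both barriers taken in electronic energy above the separated molecules at ωB97M-V/def2-TZVP//B3LYP-D3(BJ)/def2-SVP in the gas phase, came out 3.2 kcal/mol too large. Read across the pair, the barrier in electronic energy above the separated molecules at ωB97M-V/def2-TZVP//B3LYP-D3(BJ)/def2-SVP in the gas phase of the methylthio member lies 1.7 kcal/mol above that of the ethyl member.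

Now take each transition state, bond by bond. The group stands on C9. The bond to ask about now is C9-C5. The ethyl member shows C9-C5 at 1.88 Å at the transition state of the ethyl member, and the methylthio member shows C9-C5 at 1.91 Å at the transition state of the methylthio member. Across the ring oxygen from C9 stands C6, and the other new bond is C6-C1. For this bond, C6-C1 at the transition state of the ethyl member, 2.51 Å, is longer than that bond at the transition state of the methylthio member, 2.44 Å.

On how far each bond has come, by bond order is meant the Wiberg bond order in the IAO basis, at B3LYP-D3(BJ)/def2-SVP. For the two bonds inside one structure, at the transition state of the ethyl member, C9-C5 is further along than C6-C1, and at the transition state of the methylthio member, C6-C1 is less advanced than C9-C5. Comparing the members on that measure, the two members are about the same in the share of its change in bond order that C9-C5 has made and the share of its change in bond order that C6-C1 has made, all at the transition state. On where each saddle point lies along the path, the transition state is central in both members.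

Both steps end at a bridged product, `CC[C@@]12C=C[C@@H](O1)[C@H](C=O)C2` for the ethyl member and `CS[C@@]12C=C[C@@H](O1)[C@H](C=O)C2` for the methylthio member. Looking at that end of the step, the reaction energy in electronic energy between the separate, relaxed molecules of the two sides at ωB97M-V/def2-TZVP//B3LYP-D3(BJ)/def2-SVP in the gas phase for the ethyl member, -12.6 kcal/mol, and that for the methylthio member, -13.1 kcal/mol, are about the same. Back to the barriers for one further pair of figures: the barrier in electronic energy above the separated molecules at B3LYP-D3(BJ)/def2-SVP in the gas phase for the methylthio member, 14.1 kcal/mol, is higher than that for the ethyl member, 12.4 kcal/mol.

Does the C6-C1 distance at the transition state go along with the barrier here?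

In this pair the lower barrier in electronic energy above the separated molecules at ωB97M-V/def2-TZVP//B3LYP-D3(BJ)/def2-SVP in the gas phase goes with the longer C6-C1 distance at the transition state.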